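Study notes on one step, written for later. What the forecaster had: the structures, which bonds change, the level, the medium and what was asked. What it lacked: every number of the calculation. The step as drawn is `COC(=O)[C:4]1=[C:7](C2CC2)[CH2:1][C:8](=[O:6])[CH2:5]1>>COC(=O)[C:4]([C:7](C1CC1)=[CH2:1])=[CH2:5].[C-:8]#[O+:6]`.

The step drawn here, read from left to right, is a cheletropic loss of carbon monoxide from a cyclic ketone to a diene.

Reading the left side first. The reactant is a five-membered cyclic ketone. C8 carries O6 as the carbonyl and sits between the ring methylene carbons C1 and C5. The ring double bond joins C4 and C7. C4 bears the ester group and C7 bears the cyclopropyl group. On the right, C1-C8 and C5-C8 are gone, and C8 leaves with O6 as carbon monoxide. C1-C7 rises to a double bond, and so does C4-C5. C7-C4 drops to a single bond. C1 and C5 end up as the methylene ends of the diene.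

The forecaster reasoned that two strong carbon-carbon single bonds must be largely broken before the new pi system and the carbon-oxygen triple bond pay back the cost. It reasoned that the ester group and the cyclopropyl group should delocalize developing radical-like character at the transition state. That should trim the barrier somewhat relative to an unsubstituted case.

The forecaster expected both breaking bonds to be stretched well beyond a single bond yet still far from broken. That would make the transition state central. The ester on C4 should conjugate with the pi bond forming between C4 and C5. The forecaster mistakenly judged the cyclopropyl group on C7 to be the weaker donor, when it is the only donor of the two and the ester is a pi acceptor. On those lines C5-C8 should be somewhat longer than C1-C8.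

Now the calculation, and how high the climb is. Unless something else is named, an energy here is an electronic energy at ωB97M-V/def2-TZVP on geometries from B3LYP-D3(BJ)/def2-SVP in the gas phase, and a barrier is counted from the minimum at the reactant end of the path. For this step the calculation has a barrier in electronic energy above the minimum at the reactant end of the path at ωB97M-V/def2-TZVP//B3LYP-D3(BJ)/def2-SVP in the gas phase that comes to 59.8 kcal/mol. The blind forecast of 48.0 kcal/mol for the barrier in electronic energy above the minimum at the reactant end of the path at ωB97M-V/def2-TZVP//B3LYP-D3(BJ)/def2-SVP in the gas phase was 11.8 kcal/mol too low. The overall step carries a reaction energy in electronic energy between the minima at the two ends of the path at ωB97M-V/def2-TZVP//B3LYP-D3(BJ)/def2-SVP in the gas phase that comes to 29.5 kcal/mol. As for the shape of the profile, the path runs in one stage. The saddle point has a single imaginary frequency of 456i cm-1.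

Next the geometry. The two bonds to the carbonyl carbon begin as C1-C8 measuring 1.53 Å at the reactant end of the path and C5-C8 measuring 1.53 Å. The optimised saddle point has C1-C8 measuring 2.21 Å at the transition state. The forecast of 2.10 Å for C1-C8 was 0.11 Å too short, which counts as a hit. The other ring bond appears as C5-C8 measuring 2.10 Å. The forecast of 2.20 Å for C5-C8 was 0.10 Å too long, which counts as a hit. But the guess that C5-C8 would be the longer of the two does not hold: C1-C8 is longer.

How far has the bonding changed by that point? The charges are IAO charges and the bond orders are of Wiberg's kind, in the IAO basis, at B3LYP-D3(BJ)/def2-SVP. The two breaking bonds stand at a bond order of 0.34 for C1-C8 at the transition state and a bond order of 0.41 for C5-C8. The carbon chain of the diene shows a bond order of 1.45 for C1-C7, a bond order of 1.39 for C4-C5 and a bond order of 1.29 for C7-C4. The departing carbonyl has a bond order of 2.28 for C8-O6. The carbonyl carbon itself carries 0.39 e on C8 at the reactant end of the path, then 0.21 e on C8 at the transition state.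

The motion across the saddle point comes next. C1-C8 makes up 44% of the stretching of the two breaking bonds in the imaginary mode, and C5-C8 makes up 56% of the stretching of the two breaking bonds in the imaginary mode. On progress, C1-C8 has made 65% of its change in bond order at the transition state, and C5-C8 has made 58% of its change in bond order. The two breaking bonds have made 61% of their change in bond order on average, with a synchronicity of 0.95 at the transition state. The blind forecast that the transition state would be central does not hold: the transition state is late.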